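Let us put the step on the board: `COC(=O)CC[C:3]#[CH:6].C1CO[BH:1]O1>>COC(=O)CC[C:3](=[CH2:6])[B:1]1OCCO1`. On the left, C6 is the end carbon of the triple bond and carries one hydrogen, and C3 is its neighbour, which carries a chain of two methylene groups ending in the ester group. The boron, B1, sits in a ring between two oxygens and carries H1. As drawn, from left to right, this step is a hydroboration of an alkyne by a free monomeric borane, boron and hydrogen adding to one side over four centres. Partner A is `[CH:6]#[C:3]CCC(=O)OC`, which bears C3 and C6, and partner B is `[BH:1]1OCCO1`, which bears B1 and H1.

Now we read across the arrow. Two bonds form, C3-B1 and C6-H1, and B1-H1 breaks. C3-C6 is drawn triple on the left and double on the right. On the right, C3 bears the boron and the chain, and C6 is a methylene end. Several questions stand open. How long are the three bonds at the saddle point? Which of the two new bonds has come further there? Which partner gives up charge to the other? What does it cost to bend each partner into shape? How high is the climb, and where does the step end?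

The bond orders are of Wiberg's kind, in the IAO basis and the charges are IAO charges, at B3LYP-D3(BJ)/def2-SVP. We look at the saddle point itself, which has 1.75 Å for C3-B1 and 1.66 Å for C6-H1 and 1.28 Å for B1-H1 at the transition state. For scale, the ends of the path have B1-H1 at 1.20 Å at the reactant end of the path, C3-B1 at 1.56 Å at the product end of the path and C6-H1 at 1.09 Å.

With the lengths on the board, we ask how far each bond has travelled. C3-B1 has made 55% of its change in bond order at the transition state, C6-H1 has made 20% of its change in bond order and B1-H1 has made 34% of its change in bond order. Of the two new bonds, C3-B1 is further along than C6-H1 at the transition state. Taking the three at once, the three forming and breaking bonds have made 36% of their change in bond order on average at the transition state, and this is an early transition state. Along the whole path, the path has a single stage.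

Charge comes next. In the calculation, partner A has given up 0.20 e of charge at the transition state, and partner B has taken up 0.20 e of charge at the transition state. Atom by atom, we read a charge of -0.23 e on C6 at the reactant end of the path and then a charge of -0.08 e on C6 at the transition state.

Now we turn to energies, and unless the sentence names something else, read every energy as electronic energy at ωB97M-V/def2-TZVP on geometries from B3LYP-D3(BJ)/def2-SVP in the gas phase and every barrier as measured from the complex of the two partners. What does the bending cost each partner? The electronic distortion energy of partner B at B3LYP-D3(BJ)/def2-SVP in the gas phase, 28.9 kcal/mol, is larger than that of partner A, 9.7 kcal/mol. Across from those two costs we write an electronic interaction energy of -10.3 kcal/mol between the two distorted partners at the transition state at B3LYP-D3(BJ)/def2-SVP in the gas phase.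

How high is the climb? Level after level on the same structures (the saddle point and the minima on both sides, from B3LYP-D3(BJ)/def2-SVP), the barrier in electronic energy above the complex of the two partners in the gas phase reads 37.3 kcal/mol at B3LYP-D3(BJ)/def2-SVP, 37.7 kcal/mol at M06-2X/6-311+G(d,p), 36.4 kcal/mol at M06-2X/6-31G(d), 38.3 kcal/mol at ωB97X-D/6-311+G(d,p) and 38.0 kcal/mol at ωB97M-V/def2-TZVP. And where does the step end? The calculation closes the path with a reaction energy that comes to -41.9 kcal/mol in electronic energy between the minima at the two ends of the path at ωB97M-V/def2-TZVP//B3LYP-D3(BJ)/def2-SVP in the gas phase.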